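`COC(OC)[C:7]1=[C:9](OC)[CH2:4][N:8]=[N:1][CH2:6]1>>COC(OC)[C:7]([C:9](OC)=[CH2:4])=[CH2:6].[N:1]#[N:8]`

`CO[C:9]1=[C:7](c2ccccn2)[CH2:6][N:1]=[N:8][CH2:4]1>>CO[C:9]([C:7](c1ccccn1)=[CH2:6])=[CH2:4].[N:1]#[N:8]`

Taken from left to right as drawn, the one reaction is a retro-Diels-Alder loss of dinitrogen from a 3,6-dihydropyridazine to a diene and so is the other.

One group separates the two reactions: the dimethoxymethyl member has a carbon bearing two methoxy groups and one hydrogen at the position where the 2-pyridyl member has a pyridine ring, bonded through the ring carbon next to its nitrogen. On the left-hand side of each member stands one molecule, a six-membered ring with two adjacent ring nitrogens. On the right-hand side stand two molecules, an open-chain diene and dinitrogen.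

The bond changes are the same in both members. C6-N1 and C4-N8 break, and the ring is open. N8-N1, double on the left, is a triple bond on the right. C6-C7 and C9-C4, single on the left, are double bonds on the right, with C6 and C4 as methylene ends. C7-C9, double on the left, drops to a single bond, which links the two new double bonds.

The changed group stands on C7 on both sides. C7 is thus an atom whose own bonds change, C6-C7 and C7-C9. It is in neither bond that breaks, but it is next to C6, which loses its bond to N1.

The four numbers rest on the structures optimised at B3LYP-D3(BJ)/def2-SVP, on which the harmonic frequencies are computed at the same level; the level B3LYP-D3(BJ)/def2-SVP and the gas phase are common to the four reaction energies; either member's reaction energy is a difference between the separate, relaxed molecules of the two sides: right-hand side less left-hand side; which member has the lower, that is the more negative, reaction energy is said only for differences above 1.0 kcal/mol; the conditions behind a free energy are an ideal gas at 1 atm for each molecule, and 298.15 K; two product molecules have more free motion than the one reactant had, and only the free energy counts that gain of entropy.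

In electronic energy the reaction energy of the dimethoxymethyl member is -33.0 kcal/mol and that of the 2-pyridyl member -30.1 kcal/mol; the difference comes to 2.9 kcal/mol, and the lower value belongs to the dimethoxymethyl member.

Taken in free energy, the reaction energy is -46.3 kcal/mol in the dimethoxymethyl member's case and -44.3 kcal/mol in the 2-pyridyl member's; the two differ by 2.0 kcal/mol, with the dimethoxymethyl member the lower.

Subtracting the dimethoxymethyl member's reaction energy from the 2-pyridyl member's gives the energy of a formal exchange: the 2-pyridyl member's reaction forwards, the dimethoxymethyl member's backwards.

The step from electronic energy to free energy changes the reaction energy of the dimethoxymethyl member by -13.3 kcal/mol and that of the 2-pyridyl member by -14.2 kcal/mol; the difference was +2.9 kcal/mol and becomes +2.0 kcal/mol: a change of 0.9 kcal/mol.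

For this class the count runs over 315 pairs, which draw on 253 reactions: a pair's difference changes by a median of 0.4 kcal/mol, against 14.8 kcal/mol for a reaction energy alone, both as sizes; in eight pairs out of ten the change is 0.8 kcal/mol or less; of 240 pairs with a lower member in electronic energy, that member is still the lower in free energy in 216, the other one in none, and the call is too close in 24; that count includes this pair.

For a pair of the class that was not counted, take the difference in free energy to be its value in electronic energy: within 0.8 kcal/mol of that value eight times out of ten; of the 240 ranked pairs the ranking survives in 216; the 0.4 kcal/mol of a difference compares with 14.8 kcal/mol for a reaction energy on its own: at least double; what is measured is the change of the kind of energy, not the error of the harmonic treatment.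

In this pair the difference changes by 0.9 kcal/mol, outside the rule's 0.8 kcal/mol; the dimethoxymethyl member stays the lower member, in electronic energy and in free energy.

How often such an estimate holds was counted on some computed cases of the class; for further cases it may hold less often.

B3LYP-D3(BJ)/def2-SVP puts the electronic reaction energies too high: on the same geometries ωB97M-V/def2-TZVP gives -39.0 kcal/mol for the dimethoxymethyl member and -38.1 kcal/mol for the 2-pyridyl member. By those values the two reaction energies are too close to rank. In free energy, by the same corrections as above, they become -52.3 kcal/mol for the dimethoxymethyl member and -52.3 kcal/mol for the 2-pyridyl member, so there the two reaction energies are too close to rank.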